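Two drawings to start from: `O[C:14](=[CH2:4])/[CH:3]=[CH:1]/O>>O[C:14]1=[CH:3][C@H:1](O)[CH2:4]1` and `C/[C:9](=[CH:13]/C[C:2](O)=[CH2:12])[NH2:6]>>[H]/[N:6]=[C:9](\C)[CH:13]1C[C:2]1(O)[CH3:12]`. Which has the higher barrier, the closure of a dihydroxy diene to a cyclobutene or the shift of a hydrogen from nitrogen to carbon that closes a cyclopropane, and how far apart do the two stand in electronic energy and in free energy?

I take nothing on trust, so I begin with what the drawings alone can vouch for, atom by atom. The first reaction begins from `O[C:14](=[CH2:4])/[CH:3]=[CH:1]/O`, a chain of four carbons with two adjoining double bonds and two hydroxyl groups. C4 is the methylene end. C14 is its neighbour and bears one hydroxyl group; C3 comes next and carries one hydrogen; C1 is the other end, with one hydrogen and the second hydroxyl group. On the way to `O[C:14]1=[CH:3][C@H:1](O)[CH2:4]1` the two ends of the chain meet: C1-C4 forms. C14-C4 drops to a single bond, C1-C3 drops to a single bond, and C14-C3 rises to a double bond. One bond forms and none breaks. What stands at the end is a four-membered ring made of C14, C3, C1 and C4, with one double bond in it, one hydroxyl group on the doubly bonded C14 and the other on C1, which is now drawn with a fixed configuration. I check the hydrogens too: all six sit on the atoms that held them at the start. At the saddle point the reacting atoms form a ring of four.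

The second reaction begins from `C/[C:9](=[CH:13]/C[C:2](O)=[CH2:12])[NH2:6]`, a chain with two double bonds kept apart by a methylene group. It has an enol end, where C2 bears a hydroxyl group and is doubly bonded to the methylene carbon C12. It has an enamine end, where C9 bears a methyl group and the amino nitrogen N6 and is doubly bonded to C13, which carries one hydrogen. H6 is one of the two hydrogens on N6. On the way to `[H]/[N:6]=[C:9](\C)[CH:13]1C[C:2]1(O)[CH3:12]` N6-H6 breaks and C12-H6 forms: the hydrogen leaves nitrogen for the methylene carbon, which ends as a methyl group. C2-C13 forms, and with the unlabelled methylene group that links these two carbons a three-membered ring stands in the product. C9-N6 rises to a double bond, C9-C13 drops to a single bond, and C2-C12 drops to a single bond. Two bonds form and one breaks. At the end the amine has become an imine with one hydrogen on N6, the enol has become a tertiary alcohol on a ring carbon, and both carbon-carbon double bonds of the start are drawn single. At the saddle point the reacting atoms N6, H6, C12, C2, C13 and C9 form a ring of six.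

Now the two side by side, still by the drawings alone. Each starts with an enol whose methylene end takes part. Each starts with two carbon-carbon double bonds and ends with one double bond and one ring of carbons. Each makes one new carbon-carbon bond. Then the differences. The diene diol holds oxygen and no nitrogen; the amino enol holds both. The double bond that remains lies inside the ring and between two carbons in the one case, outside the ring and between carbon and nitrogen in the other. The rings have four atoms and three. One drawing moves a hydrogen from one atom to another; the other leaves every hydrogen in its place. Read off the lists of bonds above, one or more of the bonds that form or break in the second reaction end at a hydrogen atom, in the first reaction none does; both start from one molecule and end as one.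

The level is ωB97M-V/def2-TZVP on geometries from B3LYP-D3(BJ)/def2-SVP in the gas phase throughout; each barrier is counted from the minimum at the reactant end of the path. Temperature 298.15 K; zero-point and thermal terms from a frequency calculation at B3LYP-D3(BJ)/def2-SVP. From electronic energy to free energy, the first reaction's barrier in kcal/mol reads 35.3 (electronic energy), 34.8 (zero-point energy added), 34.2 (enthalpy), 35.5 (free energy, harmonic, 1 atm), 35.5 (free energy, low modes after Grimme, 1 M). For the second reaction, in kcal/mol: 38.5 in electronic energy, 35.3 with zero-point energy, 34.6 as an enthalpy, 36.5 as a free energy (harmonic, 1 atm), 36.1 as a free energy (low modes after Grimme, 1 M). From 1 atm to 1 M neither free-energy barrier moves: in each reaction one species becomes one saddle point. The low modes' treatment after Grimme moves the first reaction's barrier by about -0.1 and the second's by about -0.4 kcal/mol in the last step, apart from the standard state.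

Between the ring closure of the diene diol and the hydrogen shift of the amino enol, the calculation finds that the second reaction's barrier is the higher by 3.2 kcal/mol in electronic energy; in free energy (low modes after Grimme, 1 M) no more than 1.0 kcal/mol lies between the two. For the hydrogen shift and the ring closure in turn, adding zero-point energy moves the second reaction's barrier by -3.2 and the first reaction's by -0.5 kcal/mol: the second reaction's step is the lower by 2.7 kcal/mol. Counted off the drawings, the diene diol has six bonds to hydrogen and the amino enol eleven; above 2,500 cm-1 the first reaction has six modes in the reactant and six at the saddle point, the second eleven and ten; in both the first count equals the number of bonds to hydrogen atoms. N6-H6 is the bond to hydrogen that breaks in the second reaction, and of the two zero-point steps the modes above 2,500 cm-1 give -0.1 in the first reaction and -5.5 kcal/mol in the second, 5.4 kcal/mol apart, the lower in the second reaction; all other modes together give -0.4 in the first and +2.3 kcal/mol in the second. Looking beyond the two drawings, the zero-point step is the lower where a hydrogen is among the atoms whose bonds form or break, as in 79 of 100 pairs of this kind. The modes above 2,500 cm-1 are the stretches of the bonds to hydrogen; in the second reaction the one such bond that breaks has no stretch of that kind at the saddle point: it has become the motion over the barrier, which carries no zero-point energy: so the second reaction's barrier with zero-point energy falls. Now the closure of the four-membered ring beside its relatives: among the 2,894 reactions from one molecule with no hydrogen among the atoms whose bonds form or break, whose changing bonds close a ring of four, the zero-point step has a median of -1.9 and its first and last tenth at -3.3 and -0.8 kcal/mol: the first reaction's, -0.5 kcal/mol, lies above the last. And the hydrogen shift from nitrogen to carbon beside its own: the second reaction's zero-point step, -3.2 kcal/mol, lies between the first and the last tenth of the 268 reactions from one molecule, where a hydrogen goes from nitrogen to carbon: median -3.8, first and last tenth -5.5 and -2.9 kcal/mol.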